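In the amine borane `[BH3-:3][NH2+:5]Cc1ccccc1`, N5 and B3 are directly bonded. N5 bears a benzyl group, H5 and one further hydrogen, and it carries the formal positive charge. B3 bears H3 and two further hydrogens, and it carries the formal negative charge. The partner, `[CH2:1]=[O:9]`, has C1 doubly bonded to O9, and C1 bears two hydrogens and no other group. The reaction as drawn is `c1ccc(C[NH2+:5][BH3-:3])cc1.[CH2:1]=[O:9]>>c1ccc(C[NH:5][BH2:3])cc1.[CH3:1][OH:9]`. The step drawn here, read from left to right, is a transfer of two hydrogens from an amine borane to a carbonyl group.

Reading the two sides against each other settles which bonds are involved. H3 and H5 start on the neighbouring atoms B3 and N5 and end on the neighbouring atoms C1 and O9. On the right, the former H3 stands on C1 and the former H5 on O9, so H3-C1 and H5-O9 form while B3-H3 and H5-N5 break. C1-O9 drops to a single bond. B3 and N5 stay bonded to each other on both sides, and the formal charges on these two atoms are gone on the right, where N5 keeps the benzyl group and one hydrogen and B3 keeps two hydrogens. C1 ends with three hydrogens and O9 with one. The right side thus holds two neutral molecules. The phenyl ring and its methylene link stand outside the list of bonds drawn as changing.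

In what follows, energies are given in electronic energy at B3LYP-D3(BJ)/def2-SVP in the gas phase, unless something else is named, and a barrier is counted from the complex of the two partners. Throughout, the bond orders are of Wiberg's kind, in the IAO basis and the charges are IAO charges. The path has a single stage. The atoms to follow along it are H3 and H5, and at 25% of the stretch of the path in which the bonds change the electronic energy at B3LYP-D3(BJ)/def2-SVP in the gas phase is 4.9 kcal/mol above the complex of the two partners, with H5-O9 at 1.61 Å (bond order 0.12), H3-C1 at 1.66 Å (0.20), H5-N5 at 1.05 Å (0.76), B3-H3 at 1.27 Å (0.74).

Where does the transition state lie? The transition state comes at 42% of the stretch of the path in which the bonds change. How high is the barrier there? The climb comes out as a barrier of 6.8 kcal/mol in electronic energy above the complex of the two partners at B3LYP-D3(BJ)/def2-SVP in the gas phase. Beside it stands a barrier of 11.2 kcal/mol in electronic energy above the complex of the two partners at ωB97M-V/def2-TZVP//B3LYP-D3(BJ)/def2-SVP in the gas phase. How far have the four bonds changed at that point? The four forming and breaking bonds have made 37% of their change in bond order at the transition state, on average: by that measure (under 40% early, over 60% late) it is early; where it lies on the way, in per cent of the stretch, is another measure.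

Where do H5-O9, H3-C1, H5-N5 and B3-H3 stand at a point past the transition state? At 76% of the stretch of the path in which the bonds change the electronic energy at B3LYP-D3(BJ)/def2-SVP in the gas phase is 10.9 kcal/mol below the complex of the two partners, with H5-O9 at 0.98 Å (bond order 0.75), H3-C1 at 1.11 Å (0.85), H5-N5 at 1.68 Å (0.12), B3-H3 at 1.78 Å (0.10). At 76% of that stretch the path is not yet at its end: the energy there lies 9.5 kcal/mol above the minimum at the product end of the path. The calculation gives a -20.4 kcal/mol reaction energy in electronic energy between the minima at the two ends of the path at B3LYP-D3(BJ)/def2-SVP in the gas phase.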